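I start from the ring of five reacting atoms, and I write the step down before anything else: `[N-:2]=[N+:1]=[O:9].CCOC(=O)[C:7]1=[CH:8]CCCC1>>CCOC(=O)[C@@:7]12CCCC[C@@H:8]1[N:2]=[N:1][O:9]2`. The ring runs N2, N1, O9, C7, C8 and back to N2. The step drawn here, read from left to right, is a 1,3-dipolar cycloaddition of nitrous oxide to an alkene.

Now I read the drawing. Nitrous oxide is a chain of three atoms, N2, N1 and O9, with formal charges on N2 and N1. The alkene partner is a six-membered carbon ring with an ethyl ester group on C7. Two bonds form: O9-C7 and N2-C8. C7-C8 drops to a single bond. O9-N1 drops to a single bond. The product has a new five-membered ring fused to the six-membered one, and its drawing carries no formal charges.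

So the structures are settled, and the questions are open. How high is the saddle point between these two ends? What does "the barrier" mean when one saddle point can be quoted as several numbers? Where does the step lead?

I fix my convention now: what follows is electronic energy at ωB97M-V/def2-TZVP on geometries from B3LYP-D3(BJ)/def2-SVP in the gas phase, with each barrier counted from the separated molecules, wherever nothing else is named. The calculation gives a 30.5 kcal/mol barrier above the separated molecules, in electronic energy at ωB97M-V/def2-TZVP//B3LYP-D3(BJ)/def2-SVP in the gas phase.

That is my starting number. I now go through the kinds of energy one at a time, on this same saddle point. Zero-point energy comes in next. I write down a 31.3 kcal/mol barrier above the separated molecules, in electronic energy with zero-point energy at ωB97M-V/def2-TZVP//B3LYP-D3(BJ)/def2-SVP in the gas phase. Going from electronic energy to electronic energy with zero-point energy at B3LYP-D3(BJ)/def2-SVP in the gas phase moves the barrier, counted from the separated molecules, by 0.8 kcal/mol: the two values count as about the same.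

Enthalpy is my next stop. Here I note a 30.6 kcal/mol barrier above the separated molecules, in enthalpy at ωB97M-V/def2-TZVP//B3LYP-D3(BJ)/def2-SVP in the gas phase.

Then I take free energy, with every vibration treated as harmonic. I record a 42.4 kcal/mol barrier above the separated molecules, in free energy (harmonic, 1 atm) at ωB97M-V/def2-TZVP//B3LYP-D3(BJ)/def2-SVP in the gas phase. Going from electronic energy to free energy (harmonic, 1 atm) at B3LYP-D3(BJ)/def2-SVP in the gas phase raises the barrier, counted from the separated molecules, by 11.9 kcal/mol.

Now the low modes get their own treatment. That version carries a 42.7 kcal/mol barrier above the separated molecules, in free energy (low modes after Grimme, 1 atm) at ωB97M-V/def2-TZVP//B3LYP-D3(BJ)/def2-SVP in the gas phase.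

One choice remains. A standard state is the reference pressure or concentration at which each species has its free energy quoted, and for dissolved species it is a fixed concentration. With the harmonic treatment, I take a 40.5 kcal/mol barrier above the separated molecules, in free energy (harmonic, 1 M) at ωB97M-V/def2-TZVP//B3LYP-D3(BJ)/def2-SVP in the gas phase. With the low-mode treatment, I take a 40.9 kcal/mol barrier above the separated molecules, in free energy (low modes after Grimme, 1 M) at ωB97M-V/def2-TZVP//B3LYP-D3(BJ)/def2-SVP in the gas phase.

My last question is where the step leads. The calculation returns a 3.6 kcal/mol reaction energy between the minima at the two ends of the path, in electronic energy at B3LYP-D3(BJ)/def2-SVP in the gas phase. The step ends with a -4.1 kcal/mol reaction energy between the minima at the two ends of the path, in electronic energy at ωB97M-V/def2-TZVP//B3LYP-D3(BJ)/def2-SVP in the gas phase.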